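The question is which bonds change in the step `[H]/[N:6]=[C:5](/[C:9](C)=[CH:1]\C)[N:4](N)N>>C[CH:1]([C:9](C)=[C:5]=[NH:6])[N:4](N)N`, and what barrier the calculation finds for it. By its class are meant the steps of two public data sets, computed anew, that share its pattern of bonds formed, broken and changed in order between the same elements.

As drawn, C5 carries three groups: the imine nitrogen N6 through a double bond, with one hydrogen on N6; the nitrogen N4 through a single bond; and C9 through a single bond. N4 bears two amino groups and no hydrogen. C9, next to C5, bears a methyl group and is joined to C1 by a double bond. C1 bears one hydrogen and a methyl group. The atoms N6, C5, C9 and C1 are linked in a row, with double bonds at C5-N6 and C9-C1 and a single bond at C5-C9 between them. The reactant is an amidine, no atom carries a formal charge, and neither drawn molecule contains a ring.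

In the step, N4 passes from C5 to C1, taking both of its amino groups with it. The bond N4-C5 breaks and the new bond N4-C1 forms. C9-C1 drops to a single bond, and C5-C9 rises to a double bond. No hydrogen changes its atom. At the saddle point, N4, C5, C9 and C1 form a ring of four atoms, and C5-N6, a bond that changes, lies outside it. The product is a ketenimine: C5 now bears two double bonds, to C9 and to N6, and C1 now bears N4, a hydrogen, a methyl group and C9.

Both barriers are electronic energies in the gas phase, counted from the minimum at the reactant end of the path, on geometries from B3LYP-D3(BJ)/def2-SVP. The barrier of this step: 56.8 kcal/mol at B3LYP/def2-SVP; 56.7 kcal/mol at B3LYP-D3(BJ)/def2-SVP; the move, -0.1 kcal/mol. Its class, 181 steps computed alike, has a median of -0.4 kcal/mol for that change, with eight of ten from -1.1 kcal/mol to +0.1 kcal/mol: this step lies inside that span. Between B3LYP/def2-SVP and B3LYP-D3(BJ)/def2-SVP the class's median move is small, -0.4 kcal/mol: on a next step of this class computed alike it is the allowance that counts: 0.7 kcal/mol around the barrier at B3LYP/def2-SVP with the median added, as in eight of ten or more of these steps. For this step too the sum came within the allowance: 56.4 kcal/mol, 0.3 kcal/mol from its barrier at B3LYP-D3(BJ)/def2-SVP; without the median added the miss is 0.1 kcal/mol; this step is itself among the 181 steps counted.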